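`C[Se@:2]([CH2:1][C:6](Br)=[CH2:3])=[O:5]`

Start with the groups around the reacting atoms. Se2 carries a methyl group, the oxygen O5 and the methylene carbon C1. C1 is joined to C6, which bears a bromine atom, and C6 is double-bonded to the terminal methylene carbon C3. The step as drawn is `C[Se@:2]([CH2:1][C:6](Br)=[CH2:3])=[O:5]>>C[Se:2][O:5][CH2:3][C:6](Br)=[CH2:1]`.

As drawn, from left to right, this step is a [2,3]-sigmatropic rearrangement of an allylic sulfoxide or selenoxide (the Mislow-Evans type).

The C3-O5 bond forms and the C1-Se2 bond breaks. C6-C1 rises to a double bond, C3-C6 drops to a single bond, and Se2-O5 drops to a single bond. Se2, C1, C6, C3 and O5 make up the ring of five atoms at the transition state.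

The forecaster reasoned that the selenium-oxygen bond would be weak and polarised, and that the C1-Se2 bond would be long and easily broken. The oxygen should be nucleophilic. The forecaster judged the methyl group to be a spectator. The forecaster thought that the bromine on C6 would withdraw electron density and leave the cyclic geometry unobstructed. The forecaster concluded that the barrier would be low.

The forecaster pictured a weak selenium-oxygen double bond and a carbon-selenium bond traded for a strong carbon-oxygen bond and a selenium-oxygen single bond. It reasoned that the carbon-oxygen bond would dominate, and that the step should run clearly downhill.

How high is the climb? What follows is electronic energy at ωB97M-V/def2-TZVP on geometries from B3LYP-D3(BJ)/def2-SVP in the gas phase, with each barrier counted from the reactant at its lowest located minimum, wherever nothing else is named. For this step the calculation finds a barrier of 17.4 kcal/mol at ωB97M-V/def2-TZVP//B3LYP-D3(BJ)/def2-SVP in the gas phase, in electronic energy, above the reactant at its lowest located minimum. The blind forecast of 12.0 kcal/mol for the barrier in electronic energy above the reactant at its lowest located minimum at ωB97M-V/def2-TZVP//B3LYP-D3(BJ)/def2-SVP in the gas phase proved 5.4 kcal/mol too low.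

The same geometries can be carried through other levels of theory. The barrier in electronic energy above the reactant at its lowest located minimum in the gas phase, always with the saddle point and the minima on both sides as optimised at B3LYP-D3(BJ)/def2-SVP, comes to 9.6 kcal/mol at B3LYP-D3(BJ)/def2-SVP, 14.3 kcal/mol at M06-2X/6-31G(d), 18.7 kcal/mol at ωB97X-D/def2-TZVP and 17.4 kcal/mol at ωB97M-V/def2-TZVP. Taken one at a time, with B3LYP-D3(BJ)/def2-SVP as the reference, M06-2X/6-31G(d)//B3LYP-D3(BJ)/def2-SVP gives a barrier, counted from the reactant at its lowest located minimum, that is 4.7 kcal/mol higher, in electronic energy in the gas phase. In the same reckoning, with B3LYP-D3(BJ)/def2-SVP as the reference, ωB97X-D/def2-TZVP//B3LYP-D3(BJ)/def2-SVP gives a barrier, counted from the reactant at its lowest located minimum, that is 9.1 kcal/mol higher, in electronic energy in the gas phase.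

Solvent comes last, with two continuum models for each of two solvents. Going from the gas phase to a conductor-like polarizable continuum model of acetonitrile at B3LYP-D3(BJ)/def2-SVP, in electronic energy, raises the barrier, counted from the reactant at its lowest located minimum, by 2.6 kcal/mol, and going from the gas phase to the SMD (solvation model based on density) continuum model of acetonitrile at B3LYP-D3(BJ)/def2-SVP, in electronic energy, raises the barrier, counted from the reactant at its lowest located minimum, by 2.5 kcal/mol. For the second solvent, going from the gas phase to a conductor-like polarizable continuum model of toluene at B3LYP-D3(BJ)/def2-SVP, in electronic energy, raises the barrier, counted from the reactant at its lowest located minimum, by 1.4 kcal/mol, and going from the gas phase to the SMD (solvation model based on density) continuum model of toluene at B3LYP-D3(BJ)/def2-SVP, in electronic energy, raises the barrier, counted from the reactant at its lowest located minimum, by 1.1 kcal/mol.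

Now for where the step leads. The path has a reaction energy of -14.7 kcal/mol at ωB97M-V/def2-TZVP//B3LYP-D3(BJ)/def2-SVP in the gas phase, in electronic energy, between the minima at the two ends of the path. The two species show a reaction energy of -14.7 kcal/mol at ωB97M-V/def2-TZVP//B3LYP-D3(BJ)/def2-SVP in the gas phase, in electronic energy, between the reactant and the product, each at its lowest located minimum. The geometry's own level returns a reaction energy of -18.1 kcal/mol at B3LYP-D3(BJ)/def2-SVP in the gas phase, in electronic energy, between the minima at the two ends of the path. The blind forecast of -12.0 kcal/mol for the reaction energy in electronic energy between the reactant and the product, each at its lowest located minimum at ωB97M-V/def2-TZVP//B3LYP-D3(BJ)/def2-SVP in the gas phase proved 2.7 kcal/mol too high.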